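What could the forecaster see here? It had the structures, the bonds that change, the level, the medium and the question asked. What stayed out of its sight? It had no calculated distance, no energy, and no view of where along the path the saddle point lies. The step as drawn is `CC(C)CC[C:9](=[O:2])[CH2:4][SiH3:7]>>CC(C)CC[C:9]([O:2][SiH3:7])=[CH2:4]`.

Read the drawing with care. On the left, C4 carries the silyl group through Si7 and stands next to the carbonyl carbon C9. C9 bears O2 and the branched alkyl chain. On the right, Si7 sits on O2 and keeps its three hydrogens. Si7-O2 forms and Si7-C4 breaks, while C9-O2 drops to a single bond and C4-C9 rises to a double bond. The step drawn here, read from left to right, is a 1,3-shift of a silyl group from carbon to oxygen.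

The forecaster pictured the silicon crossing a cyclic arrangement of Si7, C4, C9 and O2 with partial bonds to both C4 and O2. It reasoned that the silyl group would stay attached throughout. The forecaster judged that silicon would tolerate five coordination, and that the cycle would still exact a price in energy. The forecaster reasoned that the silicon-oxygen bond would be much stronger than the silicon-carbon bond, and that the step would be clearly favourable. The forecaster concluded that a favourable step through such a cycle would have a central transition state. The forecaster reasoned that Si7-C4 and Si7-O2 would both be stretched past their resting lengths at the transition state. It expected a single height for the barrier and a single distance for each silicon bond.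

What has to be known, then? The bond that breaks comes up for inspection. In the optimised structures, an Si7-C4 distance of 1.90 Å at the reactant end of the path stands against an Si7-C4 distance of 2.25 Å at the transition state. The forecast of 2.25 Å for Si7-C4 proved exactly right, which counts as a hit.

And the bond that forms? The computed path holds an Si7-O2 distance of 1.68 Å at the product end of the path and an Si7-O2 distance of 1.92 Å at the transition state. The forecast of 2.05 Å for Si7-O2 proved 0.13 Å too long, which counts as a hit.

Distances are one measure, and bonding is another. Bond orders are Wiberg bond orders in the IAO basis and charges are IAO charges, at B3LYP-D3(BJ)/def2-SVP. The saddle point carries an Si7-O2 bond order of 0.45 at the transition state and an Si7-C4 bond order of 0.42. What of the two bonds between C4, C9 and O2? Here the calculation has a C4-C9 bond order of 1.36 beside a C9-O2 bond order of 1.37. How far has each silicon bond come? Si7-O2 stands at 56% of its change in bond order, and Si7-C4 stands at 54% of its change in bond order. On average the two forming and breaking bonds stand at 55% of their change in bond order, with a synchronicity of 0.99 at the transition state. The path runs in one stage. As to where the saddle point lies, the blind forecast that the transition state would be central holds: the saddle point is central.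

Does charge shift on the atoms at the centre of the step? For Si7 the computed values are a charge of 0.63 e on Si7 at the reactant end of the path and a charge of 0.76 e on Si7 at the transition state. For O2 they are a charge of -0.40 e on O2 at the reactant end of the path and a charge of -0.50 e on O2 at the transition state.

That leaves the energy, and the terms of the count have to be fixed. The level is M06-2X/def2-TZVP//B3LYP-D3(BJ)/def2-SVP in the gas phase, the energies are given in electronic energy and a barrier is counted from the minimum at the reactant end of the path, unless something else is named. What does the whole step return? The calculation arrives at a reaction energy of -11.3 kcal/mol between the minima at the two ends of the path, in electronic energy at M06-2X/def2-TZVP//B3LYP-D3(BJ)/def2-SVP in the gas phase.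

Does the surrounding medium alter the climb? Going from the gas phase to the SMD (solvation model based on density) continuum model of acetonitrile at B3LYP-D3(BJ)/def2-SVP, in electronic energy, moves the barrier, counted from the reactant at its lowest located minimum, by 0.3 kcal/mol: the two values count as about the same. At the other end of the range of media, going from the gas phase to the SMD (solvation model based on density) continuum model of toluene at B3LYP-D3(BJ)/def2-SVP, in electronic energy, moves the barrier, counted from the reactant at its lowest located minimum, by 0.3 kcal/mol: the two values count as about the same.

How high is the climb itself, and how much rests on the choice of method? In the calculation, level after level on the same structures (the saddle point and the minima on both sides, from B3LYP-D3(BJ)/def2-SVP), the barrier in electronic energy above the minimum at the reactant end of the path in the gas phase reads 31.7 kcal/mol at B3LYP-D3(BJ)/def2-SVP, 30.9 kcal/mol at B3LYP/6-31G(d), 33.1 kcal/mol at ωB97X-D/def2-SVP, 29.9 kcal/mol at ωB97X-D/def2-TZVP and 28.1 kcal/mol at M06-2X/def2-TZVP. The blind forecast of 32.0 kcal/mol for the barrier in electronic energy above the minimum at the reactant end of the path at M06-2X/def2-TZVP//B3LYP-D3(BJ)/def2-SVP in the gas phase proved 3.9 kcal/mol too high.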